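This case is compact: one reactant, two products and one step between them. Consider the reactant end, where every bond of the ring is still in place, in the tetrazole `C[n:2]1[n:1][n:7][c:8](-c2cccc(C(F)(F)F)c2)[n:5]1`. Its five-membered ring holds four nitrogen atoms and one carbon atom. Reading round the ring, N2 is bonded to N1, N1 to N7, N7 to C8, C8 to N5, and N5 back to N2. The methyl group stands on N2, and C8 carries a phenyl ring with a trifluoromethyl group at a meta position. N1, N7 and N5 carry no substituent.

The reaction as drawn is `C[n:2]1[n:1][n:7][c:8](-c2cccc(C(F)(F)F)c2)[n:5]1>>C[N-:2][N+:5]#[C:8]c1cccc(C(F)(F)F)c1.[N:1]#[N:7]`. As drawn, from left to right, this step is a loss of dinitrogen from a 2,5-disubstituted tetrazole to a nitrile imine.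

Reading the two sides against each other, two bonds of the ring break, C8-N7 and N2-N1. N1 and N7 leave as the dinitrogen molecule `N#N`, drawn with a triple bond between them. N2, N5 and C8 remain joined as an open chain, `C[N-:2][N+:5]#[C:8]c1cccc(C(F)(F)F)c1`, drawn with a negative formal charge on N2, a positive formal charge on N5 and a triple bond between N5 and C8. The methyl group and the aryl ring stay on the atoms that held them in the ring. The drawings leave open what the path between the two sides looks like, and for that the calculation has to speak.

Two conventions apply from here on. Unless something else is named, an energy here is an electronic energy at B3LYP-D3(BJ)/def2-SVP in the gas phase, and a barrier is counted from the minimum at the reactant end of the path. The bond orders are of Wiberg's kind, in the IAO basis. The path runs in one stage.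

On that path the bonds to watch are C8-N7 and N2-N1, the two that the drawing breaks. At 2% of the stretch of the path in which the bonds change the electronic energy at B3LYP-D3(BJ)/def2-SVP in the gas phase is 9.3 kcal/mol above the minimum at the reactant end of the path, with C8-N7 at 1.38 Å (bond order 1.28), N2-N1 at 1.44 Å (1.17). N5 is the ring atom bonded to both N2 and C8.

Where does the transition state lie along this stretch? The transition state comes at 56% of the stretch of the path in which the bonds change. How high does it stand? The calculation finds a barrier of 44.6 kcal/mol in electronic energy above the minimum at the reactant end of the path at B3LYP-D3(BJ)/def2-SVP in the gas phase. Beside that figure stands a barrier of 52.6 kcal/mol in electronic energy above the minimum at the reactant end of the path at ωB97M-V/def2-TZVP//B3LYP-D3(BJ)/def2-SVP in the gas phase. How far have the two breaking bonds come at that point? The two breaking bonds have made 69% of their change in bond order at the transition state, on average: by that measure (under 40% early, over 60% late) it is late; where it lies on the way, in per cent of the stretch, is another measure.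

The atoms to look at next are N1 and N7, the pair that leaves, with their ring neighbours C8 and N2. At 76% of the stretch of the path in which the bonds change the electronic energy at B3LYP-D3(BJ)/def2-SVP in the gas phase is 39.3 kcal/mol above the minimum at the reactant end of the path, with C8-N7 at 2.16 Å (bond order 0.19), N2-N1 at 2.36 Å (0.15). At 76% of that stretch the path is not yet at its end: the energy there lies 13.2 kcal/mol above the minimum at the product end of the path. The calculation gives a reaction energy of 26.1 kcal/mol in electronic energy between the minima at the two ends of the path at B3LYP-D3(BJ)/def2-SVP in the gas phase.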